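Start with what sits at the reacting atoms, as drawn: `CC(C)(C1OCCO1)[C:1]#[CH:6].C[S:5][OH:8]>>CC(C)(C1OCCO1)/[CH:1]=[CH:6]/[S@:5](C)=[O:8]`. The step drawn here, read from left to right, is a syn addition of a sulfenic acid to an alkyne over five centres, giving the vinyl sulfoxide. In the alkyne `[CH:6]#[C:1]C(C)(C)C1OCCO1`, C6 is the terminal carbon and carries one hydrogen, while C1 is bonded to a quaternary carbon. That quaternary carbon bears two methyl groups and the acetal carbon of a five-membered ring made of three carbons and two oxygens. In the sulfenic acid `C[S:5][OH:8]`, S5 carries a methyl group and the hydroxyl oxygen O8, and O8 carries H8. Note to self on the bond changes: two bonds form and one breaks. C6-S5 forms, joining the sulfur to the terminal carbon. C1-H8 forms at the internal alkyne carbon, and O8-H8 breaks. C1-C6 drops to a double bond. What is new in the product `C[S@:5](=[O:8])/[CH:6]=[CH:1]/C(C)(C)C1OCCO1`: C6 bears S5 and C1 bears the former H8, with S5 and the quaternary carbon drawn trans across the double bond. S5 is now a sulfoxide sulfur, drawn with a double bond to O8. The geometries come from B3LYP-D3(BJ)/def2-SVP; the barriers, electronic energies in the gas phase, count from the separated molecules. The barrier of this step: 14.1 kcal/mol at M06-2X/def2-TZVP; 13.3 kcal/mol at ωB97M-V/def2-TZVP; the move, -0.8 kcal/mol. The median move among 338 steps of its class computed alike is -0.6 kcal/mol; eight of ten moves range from -1.1 kcal/mol to -0.3 kcal/mol: this step lies inside that span. The ωB97M-V/def2-TZVP barrier of a next step computed alike is estimated from its M06-2X/def2-TZVP barrier by adding the class's median, and 0.5 kcal/mol is the allowance: in the class itself that held for eight of ten or more of the steps. This step's own barriers, 14.1 kcal/mol at M06-2X/def2-TZVP and 13.3 kcal/mol at ωB97M-V/def2-TZVP, differ by 0.8 kcal/mol; after the median is added the sum, 13.5 kcal/mol, stands 0.2 kcal/mol away, within the allowance. This step is one of the 338 steps counted.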